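`C[C:8](=O)[C@:1]1(C)[CH:3]=[CH:4][C:5](c2ccc(Cl)cc2)=[CH:2]1`

C8-C3 has to be made and C8-C1 has to be broken in `C[C:8](=O)[C@:1]1(C)[CH:3]=[CH:4][C:5](c2ccc(Cl)cc2)=[CH:2]1>>C[C:8](=O)[C@H:3]1[C:1](C)=[CH:2][C:5](c2ccc(Cl)cc2)=[CH:4]1`. As drawn, from left to right, this step is a [1,5]-sigmatropic shift of an acyl group around a cyclopentadiene ring. The reactant, `C[C:8](=O)[C@:1]1(C)[CH:3]=[CH:4][C:5](c2ccc(Cl)cc2)=[CH:2]1`, is a five-membered carbon ring with one saturated ring atom, C1. That atom is a quaternary carbon and a stereocentre: it carries a methyl group and an acetyl group, and its two ring neighbours are C2 and C3. C8 is the carbonyl carbon of the acetyl group, bearing its oxygen and its own methyl group, and neither of those takes part in any bond change. The rest of the ring is two carbon-carbon double bonds, C3-C4 and C5-C2, joined through the single bond C4-C5. C2, C3 and C4 each carry one hydrogen, and C5 carries a para-chlorophenyl group. C3 is a direct neighbour of C1, so the acetyl group ends up on the same ring, one atom along. Reactant and product are isomers: nothing enters or leaves. In the same step, C1-C2 rises to a double bond and C4-C5 rises to a double bond, while C3-C4 drops to a single bond and C5-C2 drops to a single bond. The product, `C[C:8](=O)[C@@H:3]1[CH:4]=[C:5](c2ccc(Cl)cc2)[CH:2]=[C:1]1C`, is again a cyclopentadiene ring, with its saturated position now at C3, the new stereocentre, which bears the acetyl group and a hydrogen; C1 is now a doubly bonded ring carbon bearing just its methyl group, and the para-chlorophenyl group stands on the new double bond from C5 to C4. Electronic energies in the gas phase, barriers from the reactant at its lowest located minimum; both levels on geometries from B3LYP-D3(BJ)/def2-SVP. Between M06-2X/def2-TZVP and ωB97M-V/def2-TZVP this step's barrier moves by +1.8 kcal/mol: from 19.6 kcal/mol to 21.4 kcal/mol. That move has a median of +1.6 kcal/mol in its class (136 steps computed alike) and runs from +1.2 kcal/mol to +1.9 kcal/mol in eight of ten: this step lies inside that span. In eight of ten or more of these steps the class's median, added to the barrier at M06-2X/def2-TZVP, gave the barrier at ωB97M-V/def2-TZVP to within 0.4 kcal/mol: on a next step of the class computed alike allow for that much. On this step itself 19.6 kcal/mol with the median added gives 21.2 kcal/mol, 0.2 kcal/mol from the 21.4 kcal/mol at ωB97M-V/def2-TZVP: within that allowance; with nothing added the two barriers lie 1.8 kcal/mol apart; this step is itself among the 136 steps counted.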